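`COc1ccc(CC[S@@H+:9][SiH2-:7])cc1`

Three groups sit on S9 in the reaction `COc1ccc(CC[S@@H+:9][SiH2-:7])cc1>>COc1ccc(CC[S:9][SiH3:7])cc1`: H9, Si7 and a two-carbon chain that ends at a benzene ring carrying a methoxy group para to the chain. As drawn, from left to right, this step is a shift of a hydrogen from sulfur to silicon in the Lewis adduct of a silylene with a single thiol molecule, the second half of the insertion into the S-H bond, computed in the gas phase. In the reactant S9 bears a positive formal charge and Si7 a negative one, and Si7 holds two further hydrogens beside its bond to S9. The carbon bound to S9 is a methylene group, and no carbon stands on Si7. The two formal charges sit on neighbouring atoms and cancel, so the molecule as a whole is neutral. One bond breaks and one forms: S9-H9 breaks, and Si7-H9 forms. In the product `COc1ccc(CC[S:9][SiH3:7])cc1` the new Si7-H9 bond gives Si7 three hydrogens, and S9, now free of hydrogen, bears the chain and Si7 alone, with neither atom carrying a formal charge. Electronic energies in the gas phase, barriers from the reactant at its lowest located minimum; both levels on geometries from B3LYP-D3(BJ)/def2-SVP. At B3LYP-D3(BJ)/def2-SVP this step's barrier is 17.9 kcal/mol, at B3LYP-D3(BJ)/def2-TZVP 19.3 kcal/mol: a move by +1.4 kcal/mol. The median move among 141 steps of its class computed alike is +1.1 kcal/mol; eight of ten are found in the span from +0.3 kcal/mol to +1.5 kcal/mol: this step lies inside that span. For a next step of this class computed alike, add the class's median to its barrier at B3LYP-D3(BJ)/def2-SVP and allow 0.8 kcal/mol either way for the barrier at B3LYP-D3(BJ)/def2-TZVP: eight of ten or more of the steps counted came within the allowance. Before anything is added, this step's two barriers stand 1.4 kcal/mol apart; once the median is added the distance is 0.3 kcal/mol (the sum: 19.0 kcal/mol): within the allowance. This step is one of the 141 steps counted.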